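`CC[CH:2]=[N+:3]=[N-:7].c1coc(C[C:5]#[CH:1])n1>>CC[C@@H:2]1[N:3]=[N:7][CH:1]=[C:5]1Cc1ncco1`

`CC[CH:2]=[N+:3]=[N-:7].c1cc(C[C:5]#[CH:1])co1>>CC[C@@H:2]1[N:3]=[N:7][CH:1]=[C:5]1Cc1ccoc1`

Read from left to right, both reactions drawn here are of one class: each is a 1,3-dipolar cycloaddition of a diazo compound to an alkyne.

In both the oxazol-2-yl member and the 3-furyl member, the diazo compound is the same molecule: C2 bears an ethyl group and a hydrogen and is doubly bonded to the central nitrogen N3, which is joined to the terminal nitrogen N7. The second reactant in each member is a terminal alkyne, with C1 as the terminal carbon bearing hydrogen and C5 as the internal alkyne carbon, bonded to a methylene carbon. Two bonds form in each reaction, C2-C5 and N7-C1, and no bond of the drawing breaks. The C2-N3 bond drops to a single bond, and the C5-C1 triple bond drops to a double bond. The one group that is changed is the ring on the methylene carbon. The oxazol-2-yl member carries a five-membered ring holding oxygen and nitrogen, attached through the carbon between these two atoms; the 3-furyl member carries a five-membered ring holding oxygen alone, attached through a carbon separated from that oxygen by one ring carbon. This group sits on no reacting atom: the methylene carbon stands between it and C5. Each product is a ring of five atoms, C2, N3, N7, C1 and C5, drawn with a double bond between the two nitrogens; C2 is its tetrahedral carbon, and C5 bears the methylene carbon with its oxazol-2-yl or 3-furyl group.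

No lower barrier is named where the two lie within 1.0 kcal/mol; the two barriers have one kind of zero: the separated molecules; each structure is optimised at B3LYP-D3(BJ)/def2-SVP, and the harmonic frequencies are computed on it at the same level; the barriers are told at B3LYP-D3(BJ)/def2-SVP, in the gas phase, all of them; 298.15 K and 1 atm, ideal gas, are the conditions of the free energies; two freely moving molecules have become one body at the saddle point, which trades translation and rotation for vibration, and the free energy counts this trade where the electronic energy does not. In electronic energy the barrier is 8.3 kcal/mol for the oxazol-2-yl member and 9.2 kcal/mol for the 3-furyl member; the gap, 0.9 kcal/mol, is too close to call. The oxazol-2-yl member comes to a barrier of 22.5 kcal/mol in free energy, the 3-furyl member to one of 24.0 kcal/mol: the oxazol-2-yl member has the lower one, by 1.5 kcal/mol. Going from electronic energy to free energy, the barrier of the oxazol-2-yl member moves by +14.2 kcal/mol, that of the 3-furyl member by +14.8 kcal/mol; the gap, the 3-furyl member's barrier less the oxazol-2-yl member's, goes from +0.9 kcal/mol to +1.5 kcal/mol: a move of 0.6 kcal/mol. Taking the counted pairs of the class together, 327 pairs of 313 reactions, a single barrier moves by a median of 12.8 kcal/mol, the gap of a pair by a median of 0.6 kcal/mol, signs left aside; eight of ten gaps keep within 1.1 kcal/mol; the order that is called in electronic energy, in 226 pairs, stands in free energy in 196, is turned round in none and is too close to call in 30; the count holds this pair too. Should a further pair of this class come up, take the gap in electronic energy as the estimate of the gap in free energy, usually to within 1.1 kcal/mol; the barriers themselves move at least twice as far: 12.8 kcal/mol in the median against 0.6 kcal/mol; what is counted is how the change of the kind of energy carries through a pair, not the error of the harmonic treatment. With 0.6 kcal/mol, the move of this pair's gap lies within the 1.1 kcal/mol that eight of ten keep; and an order that cannot be called in electronic energy is called in free energy: the lower barrier is the oxazol-2-yl member's.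

How often such an estimate holds was counted on some computed cases of the class; for further cases it may hold less often.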